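`C/[CH:2]=[C:6](/O)[C:7](=O)[CH2:8]N`

Question: what does exchanging the group on C6 do to the barrier and to the transition state of this carbon shift?

The single change is the group on C6: a hydroxy group in `C/[CH:2]=[C:6](/O)[C:7](=O)[CH2:8]N`, an amino group in `C/[CH:2]=[C:6](/N)[C:7](=O)[CH2:8]N`. Everything else in the two reactants is drawn alike. In both, the methylene carbon C8 with its amino group leaves the carbonyl carbon C7 and moves to C2, as written for the hydroxy member in `C/[CH:2]=[C:6](/O)[C:7](=O)[CH2:8]N>>C[C@H:2]([C:6](O)=[C:7]=O)[CH2:8]N`. C8-C2 forms and C8-C7 breaks, while C6-C2 drops to a single bond and C7-C6 rises to a double bond. The reacting atoms C2, C6, C7 and C8 form a ring of four atoms at the transition state. C6 itself neither gains nor parts with a bond to C8. It sits between C2 and C7, next to both ends of the migration, and it takes part in the two bonds that change their order.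

How high is each barrier? How long are the two bonds to C8 at each saddle point, and which of them has come further? Where does each step end?

On convention, energies are given in electronic energy at ωB97M-V/def2-TZVP//B3LYP-D3(BJ)/def2-SVP in the gas phase, unless something else is named, and a barrier is counted from the minimum at the reactant end of the path. For the barriers the calculation finds that going from the amino member to the hydroxy member raises the barrier in electronic energy above the minimum at the reactant end of the path at ωB97M-V/def2-TZVP//B3LYP-D3(BJ)/def2-SVP in the gas phase by 6.0 kcal/mol, from 87.0 kcal/mol to 93.0 kcal/mol.

Now the transition states, one bond at a time. C2 is the neighbour of C6 that receives the migrating carbon. The bond to ask about here is C8-C2, and in the optimised structures C8-C2 at the transition state of the hydroxy member, 2.48 Å, is longer than that bond at the transition state of the amino member, 2.43 Å. Next comes the bond to the other neighbour of C6, held against C8-C2 within each member. In the hydroxy case, C8-C2 at the transition state of the hydroxy member, 2.48 Å, is longer than C8-C7, 2.31 Å. In the amino case, C8-C7 at the transition state of the amino member, 2.29 Å, is shorter than C8-C2, 2.43 Å.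

For how far each bond has changed, the bond orders are of Wiberg's kind, in the IAO basis, at B3LYP-D3(BJ)/def2-SVP. By that measure C8-C7 is further along than C8-C2 at the transition state of the hydroxy member, and C8-C7 is further along than C8-C2 at the transition state of the amino member. Set side by side, the two members are about the same in the C8-C7 distance, the share of its change in bond order that C8-C2 has made and the share of its change in bond order that C8-C7 has made, all at the transition state. As for the place of the saddle point on the path, the transition state is central in both members.

There remains the end of the step, a product with the carbon-carbon-oxygen unit at C6 and C7 in either member. Computed for both, the reaction energy in electronic energy between the minima at the two ends of the path at ωB97M-V/def2-TZVP//B3LYP-D3(BJ)/def2-SVP in the gas phase for the amino member, 13.3 kcal/mol, is lower than that for the hydroxy member, 19.9 kcal/mol.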